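What is the barrier of this step, and how does its value depend on the kind of energy and the level of theory quoted?

The step as drawn is `CC(=O)c1ccc[c:2]2c1[c:9]([C:3](=[O:8])[O-:10])[n:6][o:4]2>>CC(=O)c1ccc[c:2]([O-:4])c1[C:9]#[N:6].[C:3](=[O:8])=[O:10]`. In the reactant, a five-membered ring is fused to a benzene ring, and it holds C2, O4, N6, C9 and the ring-fusion carbon that links C2 to C9. C9 carries the carboxylate group through C3, and the negative charge is drawn on O10. N6 stands next to C9 and is bonded to O4, which is attached to C2. An acetyl group sits on the benzene carbon next to the ring-fusion carbon. Two bonds break as drawn: C3-C9 and N6-O4. On the product side, C9 and N6 form a cyano group, O4 is an anionic oxygen on C2, and C3 has left with O8 and O10 as carbon dioxide.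

As drawn, from left to right, this step is a Kemp decarboxylation, in which a 1,2-benzisoxazole-3-carboxylate loses carbon dioxide in one step as the N-O bond breaks.

The forecaster reasoned that N6-O4 would be a weak bond that gives way readily. Carbon dioxide should be a very stable molecule to lose. The forecaster thought that the negative charge would pass from a carboxylate to a phenolate helped by the neighbouring cyano group. The forecaster assumed that the polar continuum would solvate the carboxylate only weakly and that the charge would move freely. The acetyl group should withdraw electron density from the forming phenolate and ease the step a little further. For the overall energy change, the forecaster reasoned that the two carbon-oxygen double bonds, the nitrile triple bond and the phenolate would all take the reaction downhill.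

Unless something else is named, an energy here is an electronic energy at ωB97M-V/def2-TZVP on geometries from B3LYP-D3(BJ)/ma-def2-SVP (with p functions on hydrogen) in a conductor-like polarizable continuum model of acetonitrile, and a barrier is counted from the reactant at its lowest located minimum; the geometries were optimised in that medium too.

For the bare electronic energy, the calculation finds a barrier of 29.1 kcal/mol in electronic energy above the reactant at its lowest located minimum at ωB97M-V/def2-TZVP//B3LYP-D3(BJ)/ma-def2-SVP (with p functions on hydrogen) in a conductor-like polarizable continuum model of acetonitrile. The blind forecast of 19.0 kcal/mol for the barrier in electronic energy above the reactant at its lowest located minimum at ωB97M-V/def2-TZVP//B3LYP-D3(BJ)/ma-def2-SVP (with p functions on hydrogen) in a conductor-like polarizable continuum model of acetonitrile lies 10.1 kcal/mol under the calculated value.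

The kinds of energy now come in turn, all for one saddle point. Zero-point energy enters the account, and the step shows a barrier of 26.2 kcal/mol in electronic energy with zero-point energy above the reactant at its lowest located minimum at ωB97M-V/def2-TZVP//B3LYP-D3(BJ)/ma-def2-SVP (with p functions on hydrogen) in a conductor-like polarizable continuum model of acetonitrile. Enthalpy comes next, with a barrier of 26.7 kcal/mol in enthalpy above the reactant at its lowest located minimum at ωB97M-V/def2-TZVP//B3LYP-D3(BJ)/ma-def2-SVP (with p functions on hydrogen) in a conductor-like polarizable continuum model of acetonitrile.

The free energy of activation is the difference in free energy between the transition state and the reactant, the quantity that enters the rate of a step.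

In the harmonic treatment, the step has a barrier of 25.6 kcal/mol in free energy (harmonic, 1 atm) above the reactant at its lowest located minimum at ωB97M-V/def2-TZVP//B3LYP-D3(BJ)/ma-def2-SVP (with p functions on hydrogen) in a conductor-like polarizable continuum model of acetonitrile. The treatment of low modes gives a barrier of 25.7 kcal/mol in free energy (low modes after Grimme, 1 atm) above the reactant at its lowest located minimum at ωB97M-V/def2-TZVP//B3LYP-D3(BJ)/ma-def2-SVP (with p functions on hydrogen) in a conductor-like polarizable continuum model of acetonitrile. A change of standard state then gives a barrier of 25.6 kcal/mol in free energy (harmonic, 1 M) above the reactant at its lowest located minimum at ωB97M-V/def2-TZVP//B3LYP-D3(BJ)/ma-def2-SVP (with p functions on hydrogen) in a conductor-like polarizable continuum model of acetonitrile. Both changes applied at once give a barrier of 25.7 kcal/mol in free energy (low modes after Grimme, 1 M) above the reactant at its lowest located minimum at ωB97M-V/def2-TZVP//B3LYP-D3(BJ)/ma-def2-SVP (with p functions on hydrogen) in a conductor-like polarizable continuum model of acetonitrile.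

Next the structures stay as they are and the level of theory changes. The barrier in electronic energy above the reactant at its lowest located minimum in a conductor-like polarizable continuum model of acetonitrile, always with the saddle point and the minima on both sides as optimised at B3LYP-D3(BJ)/ma-def2-SVP (with p functions on hydrogen), comes to 22.5 kcal/mol at B3LYP-D3(BJ)/ma-def2-SVP (with p functions on hydrogen), 29.8 kcal/mol at M06-2X/def2-TZVP, 26.3 kcal/mol at PBE0-D3(BJ)/def2-TZVP and 29.1 kcal/mol at ωB97M-V/def2-TZVP.

Where does the step lead? The path ends with a reaction energy of -24.3 kcal/mol in electronic energy between the minima at the two ends of the path at ωB97M-V/def2-TZVP//B3LYP-D3(BJ)/ma-def2-SVP (with p functions on hydrogen) in a conductor-like polarizable continuum model of acetonitrile. The geometry's own method yields a reaction energy of -23.2 kcal/mol in electronic energy between the minima at the two ends of the path at B3LYP-D3(BJ)/ma-def2-SVP (with p functions on hydrogen) in a conductor-like polarizable continuum model of acetonitrile. The separated products give a reaction energy of -22.2 kcal/mol in electronic energy between the separate, relaxed molecules of the two sides at ωB97M-V/def2-TZVP//B3LYP-D3(BJ)/ma-def2-SVP (with p functions on hydrogen) in a conductor-like polarizable continuum model of acetonitrile. The blind forecast of -21.0 kcal/mol for the reaction energy in electronic energy between the separate, relaxed molecules of the two sides at ωB97M-V/def2-TZVP//B3LYP-D3(BJ)/ma-def2-SVP (with p functions on hydrogen) in a conductor-like polarizable continuum model of acetonitrile lies 1.2 kcal/mol over the calculated value and counts as a hit.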